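`C1CCC(/[CH:4]=[S+:1]/[O-:2])C1.FC(F)(F)[C:6]#[CH:3]`

The bonds to make are C4-C6 and O2-C3, and their atoms carry the same labels in the drawing of the reaction: `C1CCC(/[CH:4]=[S+:1]/[O-:2])C1.FC(F)(F)[C:6]#[CH:3]>>FC(F)(F)[C:6]1=[CH:3][O:2][S:1][C@H:4]1C1CCCC1`. As drawn, from left to right, this step is a 1,3-dipolar cycloaddition of a sulfine (a thiocarbonyl oxide) to an alkyne.

The left-hand partner is the sulfine, `[O-:2]/[S+:1]=[CH:4]/C1CCCC1`. Its carbon, C4, is double-bonded to S1 and also carries one hydrogen and a cyclopentyl ring. S1 has a formal positive charge and carries O2, which has a formal negative charge. The other partner is trifluoropropyne, `[CH:3]#[C:6]C(F)(F)F`, a terminal alkyne. Its end carbon, C3, carries one hydrogen, and its inner carbon, C6, carries the trifluoromethyl group.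

Reading across the arrow with a pen, two bonds form and none breaks. C4-C6 joins the carbon of the sulfine to the alkyne carbon with the trifluoromethyl group. O2-C3 joins the oxygen of the sulfine to the alkyne carbon with the hydrogen. The remaining changes lie in bonds that stay in place. C4-S1 drops to a single bond. C6-C3, the triple bond of the alkyne, is a double bond in the product. O2-S1 is drawn as a single bond on both sides of the arrow.

The product is `FC(F)(F)[C:6]1=[CH:3][O:2][S:1][C@H:4]1C1CCCC1`, a neutral five-membered ring made up of S1, O2, C3, C6 and C4. C4 is now a stereocentre, drawn with one configuration, and bears its hydrogen and the cyclopentyl ring. C3 and C6 keep their hydrogen and trifluoromethyl group on the new ring double bond.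

Geometries from B3LYP-D3(BJ)/def2-SVP; on them electronic energies in the gas phase, barriers from the separated molecules. At M06-2X/def2-TZVP this step's barrier is 17.1 kcal/mol, at ωB97M-V/def2-TZVP 16.6 kcal/mol: a move by -0.5 kcal/mol. Over 511 steps of the class, computed alike, that change has a median of -0.5 kcal/mol; its middle eight tenths run from -1.1 kcal/mol to +0.2 kcal/mol: this step lies inside that span. The class's median move, -0.5 kcal/mol, is small: what counts on a next step of this class computed alike is the allowance: the barrier at M06-2X/def2-TZVP with the median added came within 0.7 kcal/mol of the barrier at ωB97M-V/def2-TZVP in eight of ten or more of these steps. For this step too the sum came within the allowance: 16.6 kcal/mol, 0.0 kcal/mol from its barrier at ωB97M-V/def2-TZVP.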